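A: Which groups sit next to the metal in this step? `[Rh+2:2]<-1<-2<-3<-4(<-[n:6]5[nH]c(cc(c5-c5[cH:4]cccc5)/C=C/C#N)=O)(<-[cH]5[cH-]4[cH]1[cH]2[cH]53)[O:5]C(=[O:1])C(C)(C)C>>[Rh+2:2]<-1<-2<-3<-4<-5(<-[O:5]=C(C(C)(C)C)[OH:1])([c:4]6ccccc6-c6[n:6]1[nH]c(=O)cc6/C=C/C#N)<-[cH]1[cH]2[cH-]3[cH]4[cH]51`

B: In the starting complex Rh2 bears cyclopentadienyl and pivalate. The pyridazinone ring holds the metal as well through N6, and the carboxylate reaches Rh2 through O5, with O1 free. The phenyl ring on the pyridazinone carries C4, and a cyanovinyl chain sits on the neighbouring ring carbon.

A: Where do the geometries come from?

B: The origin of both geometries and energies is a neural network potential, OrbMol v2.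

A: And what kind of step is this?

B: What happens here is a carbon-hydrogen cleavage at rhodium in which a bound carboxylate takes the hydrogen.

A: Which bonds does it touch?

B: By the drawing, Rh2-C4 and H4-O1 form, and C4-H4 breaks. At the start C4 is within reach of Rh2, a contact that is not drawn. The new bond closes a ring through Rh2, N6, two carbons and C4. At the finish the pivalic acid stays on Rh2 through O5, with the former H4 on O1.

A: What is the charge, and what comes before this step?

B: The whole is a singly charged cation, treated without a counterion. Opening the carboxylate chelate comes before this step and is not in the barrier.

A: A forecaster saw the structures, the kind of step and a remark on the starting form, and no number. The forecaster took the metal for a trivalent rhodium whose overall cation made it electrophilic, and reasoned that C4 and its hydrogen already leaned on Rh2 at the start, with part of the approach paid for before the minimum. It judged that the closing ring carried little strain, with the biaryl twist needing only a modest flattening. It took the pivalate as electron-rich through its bulky alkyl group, which made the free O1 a good proton acceptor, and pictured a compact saddle point with H4 between C4 and O1. The unsubstituted cyclopentadienyl ring, it argued, left the metal more electrophilic than a permethylated one, and that pointed to a low barrier from an already pre-organised minimum. For the product it weighed a strong rhodium-aryl bond and a neutral acid held through its carbonyl oxygen against the lost rhodium-carboxylate and aryl carbon-hydrogen bonds, found them nearly balanced, and gave the end a mild stabilisation from the acid staying held in the gas-phase cation. At the saddle point it pictured Rh2-C4 almost formed and C4-H4 clearly stretched.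

B: And the calculation?

A: OrbMol v2 aims to copy ωB97M-V/def2-TZVPD; a small network trained at this level on like steps corrected the electronic energies.

B: What do those energies leave out?

A: The electronic energies contain no zero-point energy, and a hydrogen moves in this step. The measure is gas-phase electronic energy, from the starting minimum. The path makes a climb of 5.0 kcal/mol to the saddle point. The path was followed from a single starting conformer.

B: And the forecast for that climb?

A: The guess of 10.0 kcal/mol for the barrier turned out 5.0 kcal/mol too high.

B: How does the end stand against the start?

A: The second minimum sits 13.9 kcal/mol below the first. The guess of -3.0 kcal/mol for the end minus the start proved 10.9 kcal/mol too high.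

B: What happens at the new bond to carbon?

A: Rh2-C4 reads 2.21 Å at the top, against 2.55 Å at the outset and 2.02 Å at the finish. On Rh2-C4 at the saddle point the forecaster named 2.20 Å, which is 0.01 Å too short.

B: What do O5 and the closing ring do?

A: Rh2-O5 goes from 2.01 Å at the outset to 2.05 Å at the top and to 2.13 Å at the finish. At the top the angle O5-Rh2-C4 comes to 101°. The angle N6-Rh2-C4 is 76° at the top and 78° at the finish.

B: And the hydrogen?

A: C4-H4 is 1.09 Å at the outset and 1.29 Å at the top. The guess for C4-H4 at the saddle point, 1.35 Å, turned out 0.06 Å too long. At the top H4-O1 is 1.38 Å, at the finish 0.98 Å. The angle C4-H4-O1 is 165° at the top.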